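In `CC(=O)[CH:2]=[N+:7]=[N-:1]` the carbon C2 bears one hydrogen and an acetyl group, and it is joined through N7 to the terminal nitrogen N1; as drawn, N7 carries the positive formal charge and N1 the negative one. In `C/[CH:3]=[CH:4]/C=O` the double bond C4-C3 has a methyl group on C3 and a formyl group on C4. Each reacting carbon chain thus has a carbonyl group next to one of its ends.

The product `CC(=O)[C@@H:2]1[N:7]=[N:1][C@H:3](C)[C@H:4]1C=O` shows what has to happen. C2-C4 forms and N1-C3 forms, so a five-membered ring closes. C2-N7 drops to a single bond, and C4-C3 drops to a single bond as well. The two carbons that carry carbonyl groups, C2 and C4, end up as neighbours, while N1 is joined to the carbon that bears the methyl group. At the saddle point the reacting atoms form a ring of five atoms.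

How high does this saddle point lie above the two starting molecules? And how does the answer depend on the level at which the energy of the same geometries is evaluated? A convention is needed for the energies: what follows is electronic energy at ωB97M-V/def2-TZVP on geometries from B3LYP-D3(BJ)/def2-SVP in the gas phase wherever nothing else is named, with each barrier counted from the separated molecules.

Under that convention the calculation gives a barrier in electronic energy above the separated molecules at ωB97M-V/def2-TZVP//B3LYP-D3(BJ)/def2-SVP in the gas phase that comes to 18.4 kcal/mol. This is one of four values available for the same structures: keeping the structures of the saddle point and of the minima on both sides as B3LYP-D3(BJ)/def2-SVP gave them, the barrier in electronic energy above the separated molecules in the gas phase is 13.6 kcal/mol at B3LYP-D3(BJ)/def2-SVP, 17.9 kcal/mol at B3LYP-D3(BJ)/def2-TZVP, 20.8 kcal/mol at ωB97X-D/def2-TZVP and 18.4 kcal/mol at ωB97M-V/def2-TZVP.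

Each of the other levels can then be set against the one that supplied the geometries. With the functional kept, in electronic energy in the gas phase, the change from B3LYP-D3(BJ)/def2-SVP to B3LYP-D3(BJ)/def2-TZVP//B3LYP-D3(BJ)/def2-SVP raises the barrier, counted from the separated molecules, by 4.3 kcal/mol. For the second case, in electronic energy in the gas phase, the change from B3LYP-D3(BJ)/def2-SVP to ωB97X-D/def2-TZVP//B3LYP-D3(BJ)/def2-SVP raises the barrier, counted from the separated molecules, by 7.2 kcal/mol.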